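`CO[c:4]1[cH:5][cH:8]o[cH:7]1.FC[CH:6]=[O:3]`

Both reactions use the same aldehyde, `[O:3]=[CH:6]CF`, and the same five-membered oxygen ring, and both draw the same two new bonds, C7-C6 and C8-O3. The methoxy reaction as drawn is `CO[c:4]1[cH:5][cH:8]o[cH:7]1.FC[CH:6]=[O:3]>>CO[C:4]1=[CH:5][C@@H:8]2O[C@H:7]1[C@H:6](CF)[O:3]2`, and its trimethylsilyl counterpart starts from `C[Si](C)(C)[c:4]1[cH:5][cH:8]o[cH:7]1`. Reading the drawing as a bench chemist does, the aldehyde carbon C6 joins ring carbon C7, the aldehyde oxygen O3 joins ring carbon C8, and C4-C5 rises to a double bond. C6-O3 drops to a single bond.

One thing changes: the group on C4 is methoxy in one member and trimethylsilyl in the other. As drawn, C4 neither gains nor loses a bond. It stands next to C7, which gains one, and C5 lies between it and C8, which gains the other.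

What does this swap do to the barrier? Does it touch the bond next to the group differently from the one further off? Where does each reaction end?

The setting, unless another is named: electronic energy, ωB97M-V/def2-TZVP//B3LYP-D3(BJ)/def2-SVP, the gas phase, with a barrier measured from the separated molecules. Turning to the barrier, from the methoxy member to the trimethylsilyl member the barrier in electronic energy above the separated molecules at ωB97M-V/def2-TZVP//B3LYP-D3(BJ)/def2-SVP in the gas phase goes up by 4.1 kcal/mol, from 15.9 kcal/mol to 20.0 kcal/mol.

Now the two transition states. In each, the reacting atoms form a ring of six atoms, and the shape is endo. The bond orders are of Wiberg's kind, in the IAO basis, at B3LYP-D3(BJ)/def2-SVP. The group stands on C4, and C7 is its neighbour. The bond to look at next is C7-C6, with C8-O3 beside it. At the transition state of the methoxy member, C7-C6 is further along than C8-O3, and C7-C6 is further along than C8-O3 at the transition state of the trimethylsilyl member.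

How far have the two bonds come in each member, and how evenly? The two members are about the same in the mean share of their change in bond order that the two forming bonds have made, the share of its change in bond order that C7-C6 has made, the share of its change in bond order that C8-O3 has made and the synchronicity, all at the transition state. And where on the path does the saddle point lie? Here the transition state is central in both members.

Where does each step finish? In the calculation, the reaction energy in electronic energy between the separate, relaxed molecules of the two sides at ωB97M-V/def2-TZVP//B3LYP-D3(BJ)/def2-SVP in the gas phase for the methoxy member, -6.9 kcal/mol, is lower than that for the trimethylsilyl member, -1.8 kcal/mol.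

A final look goes to the barriers from the method that produced the geometries: the barrier in electronic energy above the separated molecules at B3LYP-D3(BJ)/def2-SVP in the gas phase for the trimethylsilyl member, 15.9 kcal/mol, is higher than that for the methoxy member, 12.6 kcal/mol.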